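`Cc1nc(C)c(-c2csc(Nc3c[cH:6][c:3]([C:7]([N:2]4[C@@H:1](C)CCC[C@@H:4]4C)=[O:5])cn3)n2)s1`

The part to watch is the C7-N2 bond, which joins the carbonyl carbon C7 to the ring nitrogen N2 of a piperidine. Here is the whole molecule: `Cc1nc(C)c(-c2csc(Nc3c[cH:6][c:3]([C:7]([N:2]4[C@@H:1](C)CCC[C@@H:4]4C)=[O:5])cn3)n2)s1`. The motion is a rotation about the carbon-nitrogen bond in a tertiary amide. N2 carries the carbonyl and two ring carbons, C1 and C4, and each of those bears a methyl group, one on either flank of the nitrogen. C7 carries O5 and, on its other side, C3, a carbon of a pyridine ring. C6 is the ring neighbour of C3. Opposite C3 on that pyridine, an amino link runs out to a thiazole, which carries a second thiazole with two methyl groups of its own. That far end sits well away from the turning bond. Behind the coordinates and energies stands OrbMol v2, a neural network potential.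

The drawing leaves several things open. Which methyl-bearing carbon keeps company with O5 at each end of the turn? Does N2 stay flat or pucker as the carbonyl swings past? What happens to the C7-N2 bond at the top? Does the pyridine stay put on C3-C7? And what does the turn cost?

Follow the two ring carbons first. The side of O5 is held by C1 in the form it leaves and by C4 in the form it reaches. The dihedral angle O5-C7-N2-C1 is about 10° in the form it leaves, 74° at the saddle point and about 145° in the form it reaches. The dihedral angle O5-C7-N2-C4 reads -59° in the transition structure, against about -130° in the form it leaves and about -15° in the form it reaches. At the transition state both groups on N2 lean toward O5, one on each face of the carbonyl plane.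

Now the centre of the amide. C7-N2 passes from 1.39 Å through 1.43 Å in the transition structure to 1.37 Å. The total of the bond angles around N2 moves from 347° through about 340° at the transition state to 357°.

Then the pyridine end. At the transition state C7-C3 is 1.48 Å; it is 1.50 Å in the form it leaves and 1.49 Å in the form it reaches. C3-C7 turns as well on the way. The twist about C3-C7 (zero when flat) moves from about 30° through about 5° in the transition state to about 45°.

Last, the energies. Gas-phase electronic energy is meant, measured from the starting form. The step has a barrier of 7.7 kcal/mol. The path was traced from a single starting conformer. The step ends 1.4 kcal/mol above its start. That leaves a return barrier of 6.3 kcal/mol. Just one of the two paths over the top was calculated. Every shape and energy in this note comes from that one calculation. OrbMol v2 imitates ωB97M-V with def2-TZVPD.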